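`O=C[c:6]1[n:5][cH:2][cH:1][o:7]1`

Five atoms carry every change in this step: C6, N5, C2, C1 and O7, the ring atoms of `O=C[c:6]1[n:5][cH:2][cH:1][o:7]1`. An aldehyde group hangs on C6 and stays as it is. At the saddle point the reacting atoms still form a ring of five.

What happens to that ring? The bond C6-O7 breaks, and nothing new forms in its place. The outcome is the open chain `O=C[C:6]#[N+:5][CH:2]=[CH:1][O-:7]`, drawn with a positive formal charge on N5 and a negative one on O7. In the drawing C6 and N5 are joined by a triple bond, and O7 remains attached to C1 alone.

Where do the geometries come from? The saddle point and the minima on both sides of it were optimised at B3LYP-D3(BJ)/def2-SVP in the gas phase. Every other level named below is a single point on those structures.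

How are the energies to be read? Throughout, energies are given in electronic energy at B3LYP-D3(BJ)/def2-SVP in the gas phase, unless something else is named, and a barrier is counted from the minimum at the reactant end of the path.

How high is the climb to the opening of the ring? For the geometry's own level the calculation gives a barrier in electronic energy above the minimum at the reactant end of the path at B3LYP-D3(BJ)/def2-SVP in the gas phase that comes to 44.0 kcal/mol.

What remains when the dispersion term is left out? The calculation then gives a barrier in electronic energy above the minimum at the reactant end of the path at B3LYP/def2-SVP//B3LYP-D3(BJ)/def2-SVP in the gas phase that comes to 44.0 kcal/mol.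

And what does the third level make of the same structures? Here the calculation gives a barrier in electronic energy above the minimum at the reactant end of the path at ωB97M-V/def2-TZVP//B3LYP-D3(BJ)/def2-SVP in the gas phase that comes to 53.6 kcal/mol.

Where does the open chain lie against the ring? At the geometry's own level the calculation gives a reaction energy of 41.0 kcal/mol in electronic energy between the minima at the two ends of the path at B3LYP-D3(BJ)/def2-SVP in the gas phase. Next comes a reaction energy of 40.3 kcal/mol in electronic energy between the minima at the two ends of the path at B3LYP/def2-SVP//B3LYP-D3(BJ)/def2-SVP in the gas phase. The third level yields a reaction energy of 51.1 kcal/mol in electronic energy between the minima at the two ends of the path at ωB97M-V/def2-TZVP//B3LYP-D3(BJ)/def2-SVP in the gas phase.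

How do the barriers stand against that of the geometry's own level? As for dispersion, at B3LYP-D3(BJ)/def2-SVP, in electronic energy, the D3(BJ) dispersion term moves the barrier, counted from the minimum at the reactant end of the path, by 0.0 kcal/mol, which counts as about the same. As for the third level, set against B3LYP-D3(BJ)/def2-SVP, ωB97M-V/def2-TZVP//B3LYP-D3(BJ)/def2-SVP raises the barrier, counted from the minimum at the reactant end of the path, by 9.6 kcal/mol, both in electronic energy in the gas phase.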